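Let us read the board. On it stands `F[C:2]([CH:4]=[CH2:1])=[CH2:5].c1coc(C[CH:7]=[O:6])c1>>F[C:2]1=[CH:4][CH2:1][O:6][C@H:7](Cc2ccco2)[CH2:5]1`. The fluorine stands on C2, an inner carbon of the diene, and C2 is bonded to the methylene end C5. The other end, C1, is a methylene group with no substituent, joined to C4. On the other partner, the carbonyl carbon C7 bears one hydrogen and a methylene group that carries a furan ring.

Across the arrow, C5-C7 and C1-O6 are the new bonds, so a ring of six atoms closes, with the fluorine on a ring carbon. In the drawing, C5-C2 and C4-C1 drop to single bonds, C2-C4 rises to a double bond, and C7-O6 drops to a single bond. At the saddle point the reacting atoms form a ring of six atoms, and its shape is endo.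

As drawn, from left to right, this step is a hetero-Diels-Alder reaction of a diene with a heterodienophile.

Now our question. How high is the barrier of this one saddle point, and what exactly do we mean when we quote a number for it? Which kind of energy do we take, and from which level of theory?

We need a starting convention: what follows is electronic energy at ωB97M-V/def2-TZVP on geometries from B3LYP-D3(BJ)/def2-SVP in the gas phase, with each barrier counted from the separated molecules, wherever nothing else is named. On that footing the calculation gives a barrier that comes to 23.8 kcal/mol above the separated molecules, in electronic energy at ωB97M-V/def2-TZVP//B3LYP-D3(BJ)/def2-SVP in the gas phase.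

Now we walk through the kinds of energy, beginning with zero-point energy, which brings us to a barrier that comes to 25.8 kcal/mol above the separated molecules, in electronic energy with zero-point energy at ωB97M-V/def2-TZVP//B3LYP-D3(BJ)/def2-SVP in the gas phase. Enthalpy comes next, as a barrier that comes to 24.9 kcal/mol above the separated molecules, in enthalpy at ωB97M-V/def2-TZVP//B3LYP-D3(BJ)/def2-SVP in the gas phase. Turning to free energy, we find a barrier that comes to 38.4 kcal/mol above the separated molecules, in free energy (harmonic, 1 atm) at ωB97M-V/def2-TZVP//B3LYP-D3(BJ)/def2-SVP in the gas phase. With the low modes treated differently, the same saddle point shows a barrier that comes to 39.5 kcal/mol above the separated molecules, in free energy (low modes after Grimme, 1 atm) at ωB97M-V/def2-TZVP//B3LYP-D3(BJ)/def2-SVP in the gas phase.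

The standard state of a free energy is the reference pressure or concentration at which each species is taken to be present. Changing that reference, we write a barrier that comes to 36.5 kcal/mol above the separated molecules, in free energy (harmonic, 1 M) at ωB97M-V/def2-TZVP//B3LYP-D3(BJ)/def2-SVP in the gas phase. The low-mode treatment on that same reference gives a barrier that comes to 37.6 kcal/mol above the separated molecules, in free energy (low modes after Grimme, 1 M) at ωB97M-V/def2-TZVP//B3LYP-D3(BJ)/def2-SVP in the gas phase.

Now we keep the geometries and vary the level of theory. The barrier in electronic energy above the separated molecules in the gas phase, always with the saddle point and the minima on both sides as optimised at B3LYP-D3(BJ)/def2-SVP, comes to 19.4 kcal/mol at B3LYP-D3(BJ)/def2-SVP, 23.1 kcal/mol at M06-2X/6-311+G(d,p), 18.9 kcal/mol at PBE0-D3(BJ)/def2-TZVP, 22.2 kcal/mol at ωB97X-D/def2-SVP and 23.8 kcal/mol at ωB97M-V/def2-TZVP. Taking the geometry's own level as the reference, going from B3LYP-D3(BJ)/def2-SVP to M06-2X/6-311+G(d,p)//B3LYP-D3(BJ)/def2-SVP, in electronic energy in the gas phase, raises the barrier, counted from the separated molecules, by 3.7 kcal/mol. Likewise, going from B3LYP-D3(BJ)/def2-SVP to ωB97X-D/def2-SVP//B3LYP-D3(BJ)/def2-SVP, in electronic energy in the gas phase, raises the barrier, counted from the separated molecules, by 2.8 kcal/mol. And going from B3LYP-D3(BJ)/def2-SVP to PBE0-D3(BJ)/def2-TZVP//B3LYP-D3(BJ)/def2-SVP, in electronic energy in the gas phase, moves the barrier, counted from the separated molecules, by 0.5 kcal/mol: the two values count as about the same.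

Where does the step lead? The path shows a reaction energy of -24.0 kcal/mol between the minima at the two ends of the path, in electronic energy at B3LYP-D3(BJ)/def2-SVP in the gas phase. The step ends with a reaction energy of -25.5 kcal/mol between the minima at the two ends of the path, in electronic energy at ωB97M-V/def2-TZVP//B3LYP-D3(BJ)/def2-SVP in the gas phase.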